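Read the two molecules as drawn: `[O-][N+:4]([O-])=[C:2]1CCCC1` and `CC(C)[CH:1]=[O:7]`. In the first, C2 carries a double bond to N4, and N4 bears a formal positive charge and two formally negative oxygens. The ring of that molecule has five members. In the second, C1 carries a hydrogen, an isopropyl group and a double bond to O7. The change as drawn is `[O-][N+:4]([O-])=[C:2]1CCCC1.CC(C)[CH:1]=[O:7]>>CC(C)[C@@H:1]([C:2]1([N+:4](=O)[O-])CCCC1)[O-:7]`.

The step drawn here, read from left to right, is an addition of a nitronate to an aldehyde, the carbon-carbon step of the Henry reaction.

C2-C1 forms. C2-N4 drops to a single bond, one N4-O bond rises to a double bond, and C1-O7 drops to a single bond, leaving the formal negative charge on O7.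

What must anyone quoting the barrier of this step state? Which kind of energy is meant? Counted from which zero? And how far does the number move when either choice is changed? A sceptic wants a starting convention on the table, and then each change taken one at a time.

Energies are given in electronic energy at ωB97M-V/def2-TZVP//B3LYP-D3(BJ)/ma-def2-SVP (with p functions on hydrogen) in a conductor-like polarizable continuum model of dimethyl sulfoxide and a barrier is counted from the separated molecules, unless something else is named; the geometries were optimised in that medium too. With that convention the calculation finds a barrier that comes to 5.2 kcal/mol in electronic energy above the separated molecules at ωB97M-V/def2-TZVP//B3LYP-D3(BJ)/ma-def2-SVP (with p functions on hydrogen) in a conductor-like polarizable continuum model of dimethyl sulfoxide.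

Is a bare electronic figure enough? The next kind of energy brings a barrier that comes to 7.1 kcal/mol in electronic energy with zero-point energy above the separated molecules at ωB97M-V/def2-TZVP//B3LYP-D3(BJ)/ma-def2-SVP (with p functions on hydrogen) in a conductor-like polarizable continuum model of dimethyl sulfoxide. Enthalpy comes next, with a barrier that comes to 6.5 kcal/mol in enthalpy above the separated molecules at ωB97M-V/def2-TZVP//B3LYP-D3(BJ)/ma-def2-SVP (with p functions on hydrogen) in a conductor-like polarizable continuum model of dimethyl sulfoxide. Free energy then brings a barrier that comes to 18.8 kcal/mol in free energy (harmonic, 1 atm) above the separated molecules at ωB97M-V/def2-TZVP//B3LYP-D3(BJ)/ma-def2-SVP (with p functions on hydrogen) in a conductor-like polarizable continuum model of dimethyl sulfoxide.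

What of the treatment of the low modes, which a free energy also has to specify? That choice yields a barrier that comes to 20.2 kcal/mol in free energy (low modes after Grimme, 1 atm) above the separated molecules at ωB97M-V/def2-TZVP//B3LYP-D3(BJ)/ma-def2-SVP (with p functions on hydrogen) in a conductor-like polarizable continuum model of dimethyl sulfoxide.

One more choice remains open. A standard state is the reference concentration or pressure to which the free energy of a dissolved species is referred. With the other standard state, the harmonic treatment brings a barrier that comes to 16.9 kcal/mol in free energy (harmonic, 1 M) above the separated molecules at ωB97M-V/def2-TZVP//B3LYP-D3(BJ)/ma-def2-SVP (with p functions on hydrogen) in a conductor-like polarizable continuum model of dimethyl sulfoxide. The treatment after Grimme brings a barrier that comes to 18.3 kcal/mol in free energy (low modes after Grimme, 1 M) above the separated molecules at ωB97M-V/def2-TZVP//B3LYP-D3(BJ)/ma-def2-SVP (with p functions on hydrogen) in a conductor-like polarizable continuum model of dimethyl sulfoxide.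

Now the zero has to be questioned. The two molecules also meet in a complex at the reactant end of the path, and that minimum is a starting point of its own. From there the saddle point presents a barrier that comes to 12.3 kcal/mol in electronic energy above the complex of the two partners at ωB97M-V/def2-TZVP//B3LYP-D3(BJ)/ma-def2-SVP (with p functions on hydrogen) in a conductor-like polarizable continuum model of dimethyl sulfoxide. The free energy from that same minimum brings a barrier that comes to 14.3 kcal/mol in free energy (low modes after Grimme, 1 M) above the complex of the two partners at ωB97M-V/def2-TZVP//B3LYP-D3(BJ)/ma-def2-SVP (with p functions on hydrogen) in a conductor-like polarizable continuum model of dimethyl sulfoxide.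

How far apart do the two zeros lie? In the calculation, counted from the complex of the two partners the barrier in electronic energy at B3LYP-D3(BJ)/ma-def2-SVP (with p functions on hydrogen) in a conductor-like polarizable continuum model of dimethyl sulfoxide is 6.4 kcal/mol higher than counted from the separated molecules. One caution: in a basis of this size each partner borrows the other's basis functions once the two are close, which lowers the complex and the transition state by a few kcal/mol against the separated molecules (basis-set superposition).

Where does the step lead? The path carries a reaction energy that comes to 9.7 kcal/mol in electronic energy between the minima at the two ends of the path at B3LYP-D3(BJ)/ma-def2-SVP (with p functions on hydrogen) in a conductor-like polarizable continuum model of dimethyl sulfoxide. The same path carries a reaction energy that comes to 6.4 kcal/mol in electronic energy between the minima at the two ends of the path at ωB97M-V/def2-TZVP//B3LYP-D3(BJ)/ma-def2-SVP (with p functions on hydrogen) in a conductor-like polarizable continuum model of dimethyl sulfoxide.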